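A: The forecaster thought at once of a hydrogen that would have to hop across a very small ring. Here is the reaction: `C[C@@H:6]([C:7](=O)O)[CH2:3]N>>C/[CH:6]=[CH:3]/N.O=[CH:7]O`.
B: Read it off for me.
A: In `C[C@H:6]([CH2:3]N)[C:7](=O)O` the carbon C6 carries a methyl group, the carboxyl carbon C7 and the aminomethyl carbon C3. H3 sits on C3. C3-H3 breaks, C7-H3 forms, C6-C7 breaks, and C6-C3 rises to a double bond. The fragments are `C/[CH:6]=[CH:3]/N` and `O=[CH:7]O`. The reacting atoms C3, C6, C7 and H3 make a ring of four atoms at the transition state.
B: What did the forecaster make of that ring?
A: The forecaster reasoned that so small a ring would leave poor overlap for the bridging hydrogen. It reasoned that this geometric penalty would outweigh everything else. The amino group on C3 was expected to help only slightly, and the forecaster thought H3 would travel with hydride-like character toward C7. The barrier was therefore expected to be very high.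
B: And the geometry?
A: The forecaster pictured the hydrogen roughly midway, with C3-H3 expected to be stretched only partly. The forecaster assumed that the cleavage of C6-C7 would be the more advanced coordinate, so that bond was expected to be strongly elongated. The forecaster judged that breaking and transfer would both be developed while the double bond would still be incomplete, so it concluded that the transition state should be central.
B: Then to the optimised saddle point. Where is H3?
A: On the side it leaves, the calculation has C3-H3 measuring 1.11 Å at the reactant end of the path, and then C3-H3 measuring 1.91 Å at the transition state. The forecast of 1.40 Å for C3-H3 came out 0.51 Å too short.
B: How close is it to C7?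
A: The saddle point shows C7-H3 measuring 1.27 Å, set against C7-H3 measuring 1.11 Å at the product end of the path.
B: And the carbon-carbon bond?
A: The path starts with C6-C7 measuring 1.52 Å at the reactant end of the path, and the saddle point has C6-C7 measuring 1.56 Å at the transition state. On this distance, the forecast of 2.05 Å for C6-C7 came out 0.49 Å too long.
B: Lengths are one gauge. What do the bond orders say?
A: A convention to begin with: by bond order is meant the Wiberg bond order in the IAO basis, by charge the IAO charge, at B3LYP-D3(BJ)/def2-SVP. By that gauge C3-H3 has made 83% of its change in bond order at the transition state, and C7-H3 has made 74% of its change in bond order.
B: And C6-C7?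
A: C6-C7 has made 9% of its change in bond order. In the calculation along the path C6-C7 lags behind C3-H3, and along the path C6-C7 lags behind C7-H3. The forecast that the cleavage of C6-C7 would be the more advanced coordinate does not hold.
B: Does the path pause anywhere?
A: The path runs in one stage.
B: What does H3 carry as it crosses?
A: The computed charges are 0.09 e on H3 at the reactant end of the path and -0.04 e on H3 at the transition state.
B: Averaged over the bonds, where does the saddle point lie?
A: The three forming and breaking bonds have made 55% of their change in bond order on average. As to its position, the blind forecast that the transition state would be central holds: the saddle point is central.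
B: Now the energies. Under which convention?
A: Throughout, energies are given in electronic energy at ωB97M-V/def2-TZVP//B3LYP-D3(BJ)/def2-SVP in the gas phase, unless something else is named, and a barrier is counted from the minimum at the reactant end of the path. Between the two ends the calculation gives a reaction energy of 22.2 kcal/mol in electronic energy between the minima at the two ends of the path at ωB97M-V/def2-TZVP//B3LYP-D3(BJ)/def2-SVP in the gas phase.
B: And the height of the saddle point?
A: With the saddle point and the minima on both sides kept as optimised at B3LYP-D3(BJ)/def2-SVP, the barrier in electronic energy above the minimum at the reactant end of the path in the gas phase comes to 72.5 kcal/mol at B3LYP-D3(BJ)/def2-SVP, 76.1 kcal/mol at M06-2X/def2-TZVP and 75.2 kcal/mol at ωB97M-V/def2-TZVP.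
B: How does that compare with the number named from the structures alone?
A: The blind forecast of 75.0 kcal/mol for the barrier in electronic energy above the minimum at the reactant end of the path at ωB97M-V/def2-TZVP//B3LYP-D3(BJ)/def2-SVP in the gas phase came out 0.2 kcal/mol too low, which counts as a hit.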